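Which bonds change, and between which atoms, in the step `Cl[C:9]1=[C:7](C2CCC2)[C@H:2]2CC[C@@H:5]1[C:3]2=[O:8]>>[O+:8]#[C-:3].Cl[C:9]1=[CH:5]CC[CH:2]=[C:7]1C1CCC1`, and what barrier belongs to it? The ketone carbon C3, double-bonded to O8, bridges C2 and C5, and each of these two bridgehead carbons carries one hydrogen. Next to C2 stands C7, which bears a cyclobutyl group; next to C5 stands C9, which bears a chlorine atom; C7 and C9 are joined by a double bond. A chain of two methylene groups links C2 and C5 on the other side. As drawn, from left to right, this step is a cheletropic loss of carbon monoxide from a cyclic ketone to a diene. C5-C3 breaks and C2-C3 breaks, and C3 leaves with O8 as carbon monoxide, in which C3-O8 rises to a triple bond, with a formal negative charge on C3 and a formal positive charge on O8. In the six-membered ring of the other product, C5-C9 rises to a double bond and C7-C2 rises to a double bond, while C9-C7 drops to a single bond. C7 and C9 are the two inner carbons of the resulting diene, C2 and C5 its end carbons. The barriers told here are electronic energies, all at B3LYP-D3(BJ)/def2-SVP; as its zero a barrier has the reactant at its lowest located minimum; nothing was optimised in a solvent model: the gas-phase geometries are kept, and the energy in such a model is computed on them as they are. For this step the calculation gives a barrier of 35.4 kcal/mol in the gas phase and of 36.4 kcal/mol in a conductor-like polarizable continuum model of toluene: a change of +1.0 kcal/mol. Among the steps counted for the class, 453 in all, this change of medium moves the barrier by +1.1 kcal/mol in the median; +0.6 kcal/mol to +1.4 kcal/mol covers eight of ten steps; this step belongs to those counted and lies within that span. Should a further step of the class come up, add 1.1 kcal/mol to the value in the gas phase, and the result estimates that step's barrier in the conductor-like model of toluene; the margin that goes with the estimate is 0.5 kcal/mol, the span's greatest distance from the median; the margin is as wide as the shift scatters in the class and says nothing of a model's accuracy. On the present step 35.4 kcal/mol plus 1.1 kcal/mol comes out at 36.5 kcal/mol; in the conductor-like model of toluene the calculation finds 36.4 kcal/mol, a distance of 0.1 kcal/mol, inside the margin; the barrier in the gas phase, left as it is, lies 1.0 kcal/mol from the value computed in the conductor-like model of toluene.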